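`CC(=O)/[CH:2]=[CH:3]/[CH:8]=[CH2:4].C/[N:7]=[CH:9]/c1ccoc1`

I start with what is drawn. C2 carries the acetyl group. C3 and C8 link it to C4, a methylene end. C9 carries the furan ring and is double-bonded to N7. N7 carries a methyl group. Here is the step: `CC(=O)/[CH:2]=[CH:3]/[CH:8]=[CH2:4].C/[N:7]=[CH:9]/c1ccoc1>>CC(=O)[C@@H:2]1[CH:3]=[CH:8][CH2:4][N:7](C)[C@@H:9]1c1ccoc1`. As drawn, from left to right, this step is a hetero-Diels-Alder reaction of a diene with a heterodienophile. Two bonds must form: C2-C9 and C4-N7. C3-C8 rises to a double bond. C2-C3, C8-C4 and C9-N7 each drop to a single bond.

How hard should this be? The forecaster reasoned that the acetyl group would make the diene electron-poor. The neutral imine should be at best mildly electron-rich, so the match should be poor. Such a mismatched pair should face a steep climb with no acid present. What about the energy of the whole step? The forecaster reasoned that two pi bonds becoming two sigma bonds should release much energy. It thought the cis relationship at C2 and C9 would give some of that back. The imine should also lose its conjugation with the furan ring.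

I need a frame before any energy: here the level is ωB97M-V/def2-TZVP//B3LYP-D3(BJ)/def2-SVP in the gas phase, energies are told in electronic energy and a barrier is measured from the separated molecules, save where something else is named. I take the endo saddle point, its reacting atoms in a ring of six. I begin with the bare electronic energy. The calculation gives a 20.7 kcal/mol barrier in electronic energy above the separated molecules at ωB97M-V/def2-TZVP//B3LYP-D3(BJ)/def2-SVP in the gas phase. The blind forecast of 28.0 kcal/mol for the barrier in electronic energy above the separated molecules at ωB97M-V/def2-TZVP//B3LYP-D3(BJ)/def2-SVP in the gas phase proved 7.3 kcal/mol too high.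

Now I go through the kinds of energy, one at a time. With zero-point energy I have a 22.5 kcal/mol barrier in electronic energy with zero-point energy above the separated molecules at ωB97M-V/def2-TZVP//B3LYP-D3(BJ)/def2-SVP in the gas phase. Enthalpy brings a 21.8 kcal/mol barrier in enthalpy above the separated molecules at ωB97M-V/def2-TZVP//B3LYP-D3(BJ)/def2-SVP in the gas phase. Free energy comes next, and I get a 36.2 kcal/mol barrier in free energy (harmonic, 1 atm) above the separated molecules at ωB97M-V/def2-TZVP//B3LYP-D3(BJ)/def2-SVP in the gas phase. The treatment of low modes after Grimme gives each vibration an entropy between that of a harmonic oscillator and that of a free rotor, closer to the rotor the softer the vibration, while zero-point energy and enthalpy stay harmonic. That treatment yields a 37.1 kcal/mol barrier in free energy (low modes after Grimme, 1 atm) above the separated molecules at ωB97M-V/def2-TZVP//B3LYP-D3(BJ)/def2-SVP in the gas phase. The standard state is the remaining change. I write down a 34.3 kcal/mol barrier in free energy (harmonic, 1 M) above the separated molecules at ωB97M-V/def2-TZVP//B3LYP-D3(BJ)/def2-SVP in the gas phase. Beside it I put a 35.2 kcal/mol barrier in free energy (low modes after Grimme, 1 M) above the separated molecules at ωB97M-V/def2-TZVP//B3LYP-D3(BJ)/def2-SVP in the gas phase.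

All of that counted from the separated molecules. The complex of the two partners is the other zero. Here the climb comes out as a 24.6 kcal/mol barrier in electronic energy above the complex of the two partners at ωB97M-V/def2-TZVP//B3LYP-D3(BJ)/def2-SVP in the gas phase. I turn to free energy on this zero and find a 28.8 kcal/mol barrier in free energy (harmonic, 1 atm) above the complex of the two partners at ωB97M-V/def2-TZVP//B3LYP-D3(BJ)/def2-SVP in the gas phase. With the low modes after Grimme I find a 27.7 kcal/mol barrier in free energy (low modes after Grimme, 1 atm) above the complex of the two partners at ωB97M-V/def2-TZVP//B3LYP-D3(BJ)/def2-SVP in the gas phase. How far apart do the two zeros lie? Counted from the complex of the two partners the barrier in electronic energy at B3LYP-D3(BJ)/def2-SVP in the gas phase is 5.5 kcal/mol higher than counted from the separated molecules. One caution: in a basis of this size each partner borrows the other's basis functions once the two are close, which lowers the complex and the transition state by a few kcal/mol against the separated molecules (basis-set superposition).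

Where does the step lead? The step has a reaction energy that comes to -27.8 kcal/mol in electronic energy between the separate, relaxed molecules of the two sides at ωB97M-V/def2-TZVP//B3LYP-D3(BJ)/def2-SVP in the gas phase. The blind forecast of -22.0 kcal/mol for the reaction energy in electronic energy between the separate, relaxed molecules of the two sides at ωB97M-V/def2-TZVP//B3LYP-D3(BJ)/def2-SVP in the gas phase proved 5.8 kcal/mol too high. The path shows a reaction energy that comes to -24.1 kcal/mol in electronic energy between the minima at the two ends of the path at ωB97M-V/def2-TZVP//B3LYP-D3(BJ)/def2-SVP in the gas phase. I also note a reaction energy that comes to -19.9 kcal/mol in electronic energy between the minima at the two ends of the path at B3LYP-D3(BJ)/def2-SVP in the gas phase.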